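In `[CH:4]#[C:8][CH2:6][O:7][C:3](=[CH2:1])C(F)(F)F`, C3 carries the trifluoromethyl group, is double-bonded to the methylene end C1 and is joined through O7 to the methylene carbon C6. C6 in turn bears C8, which is triple-bonded to the terminal carbon C4. In `[CH2:6]=[C:8]=[CH:4][CH2:1][C:3](=[O:7])C(F)(F)F`, C3 is a carbonyl carbon bearing the same group, C1 links it to C4, and C4, C8 and C6 form a chain of two cumulated double bonds. C1-C4 forms and O7-C6 breaks in the same step, and the reacting atoms make up a ring of six atoms at the transition state. C3-O7 rises to a double bond, C1-C3 drops to a single bond, and C6-C8 rises to a double bond.

The forecaster reasoned that trading a carbon-carbon double bond and a carbon-oxygen single bond for a carbon-oxygen double bond and a carbon-carbon single bond should supply a strong driving force. It thought the trifluoromethyl group would weaken the carbonyl in the product and destabilise the reactant, and it expected these two effects to partly cancel. The allene end of the product was expected to take back some of the driving force. The forecaster argued that the linear allene fragment taking shape should overlap less well and raise the barrier. A further increase was expected because the trifluoromethyl group on C3 should draw electron density from C1 and make it less nucleophilic toward C4.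

What follows is electronic energy at ωB97M-V/def2-TZVP on geometries from B3LYP-D3(BJ)/def2-SVP in the gas phase wherever nothing else is named, with each barrier counted from the reactant at its lowest located minimum. For this rearrangement the calculation finds a barrier in electronic energy above the reactant at its lowest located minimum at ωB97M-V/def2-TZVP//B3LYP-D3(BJ)/def2-SVP in the gas phase that comes to 29.1 kcal/mol. On the height of the saddle point, the blind forecast of 32.0 kcal/mol for the barrier in electronic energy above the reactant at its lowest located minimum at ωB97M-V/def2-TZVP//B3LYP-D3(BJ)/def2-SVP in the gas phase was 2.9 kcal/mol too high. The overall step comes with a -22.0 kcal/mol reaction energy in electronic energy between the separate, relaxed molecules of the two sides at ωB97M-V/def2-TZVP//B3LYP-D3(BJ)/def2-SVP in the gas phase. The blind forecast of -15.0 kcal/mol for the reaction energy in electronic energy between the separate, relaxed molecules of the two sides at ωB97M-V/def2-TZVP//B3LYP-D3(BJ)/def2-SVP in the gas phase was 7.0 kcal/mol too high.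

The same saddle point can be viewed through other functionals and basis sets: on the geometries optimised at B3LYP-D3(BJ)/def2-SVP, the saddle point's and those of the minima on both sides, the barrier in electronic energy above the reactant at its lowest located minimum in the gas phase comes to 24.5 kcal/mol at B3LYP-D3(BJ)/def2-SVP, 24.6 kcal/mol at B3LYP/6-31G(d), 26.1 kcal/mol at PBE0-D3(BJ)/def2-SVP, 30.3 kcal/mol at ωB97X-D/def2-SVP and 29.1 kcal/mol at ωB97M-V/def2-TZVP. Beside the level that produced the geometries, three of the others can be placed one at a time. In electronic energy in the gas phase, the change from B3LYP-D3(BJ)/def2-SVP to B3LYP/6-31G(d)//B3LYP-D3(BJ)/def2-SVP moves the barrier, counted from the reactant at its lowest located minimum, by 0.1 kcal/mol, which counts as about the same. Likewise, in electronic energy in the gas phase, the change from B3LYP-D3(BJ)/def2-SVP to PBE0-D3(BJ)/def2-SVP//B3LYP-D3(BJ)/def2-SVP raises the barrier, counted from the reactant at its lowest located minimum, by 1.6 kcal/mol. Finally, in electronic energy in the gas phase, the change from B3LYP-D3(BJ)/def2-SVP to ωB97X-D/def2-SVP//B3LYP-D3(BJ)/def2-SVP raises the barrier, counted from the reactant at its lowest located minimum, by 5.8 kcal/mol.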